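Question: what does the barrier of the step below amount to, and how does its value depend on the kind of energy and the level of theory?

In the reaction as drawn, `O=[C:6]1[C@@H:5]2C[C@@H](Cc3ccccc3)[C@@H:1]([CH:8]=[CH:3]2)[O:7]1>>O=[C:6]=[O:7].c1ccc(C[C@@H]2C[CH:5]=[CH:3][CH:8]=[CH:1]2)cc1`, C1 carries the ring oxygen O7 and stands next to the saturated carbon bearing the benzyl group, while C5 carries the carbonyl carbon C6 and stands next to a methylene group. C3 is bonded to C5 and C8 is bonded to C1, so the double bond between C3 and C8 bridges these two ring-junction carbons. C5-C6 and C1-O7 break. C5-C3, C8-C1 and O7-C6 each rise to a double bond, and C3-C8 drops to a single bond.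

As drawn, from left to right, this step is a retro-Diels-Alder loss of carbon dioxide from the bicyclic adduct of a 2-pyrone and an alkene.

The forecaster reasoned that the carbon-oxygen double bond developing at C6 would assist the cleavage of C1-O7 and lower the barrier. It judged C5-C6 to be the harder bond to break. The forecaster reasoned that the bicycle would trade its bonds for a conjugated diene and the very strong bonds of carbon dioxide. It expected the electronic balance to be downhill.

For the energies that come next, unless the sentence names something else, read every energy as electronic energy at ωB97M-V/def2-TZVP on geometries from B3LYP-D3(BJ)/def2-SVP in the gas phase and every barrier as measured from the reactant at its lowest located minimum. The calculation gives a barrier of 40.0 kcal/mol in electronic energy above the reactant at its lowest located minimum at ωB97M-V/def2-TZVP//B3LYP-D3(BJ)/def2-SVP in the gas phase. The blind forecast of 32.0 kcal/mol for the barrier in electronic energy above the reactant at its lowest located minimum at ωB97M-V/def2-TZVP//B3LYP-D3(BJ)/def2-SVP in the gas phase proved 8.0 kcal/mol too low.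

The zero-point energy comes first, with a barrier of 37.5 kcal/mol in electronic energy with zero-point energy above the reactant at its lowest located minimum at ωB97M-V/def2-TZVP//B3LYP-D3(BJ)/def2-SVP in the gas phase. Enthalpy brings a barrier of 37.9 kcal/mol in enthalpy above the reactant at its lowest located minimum at ωB97M-V/def2-TZVP//B3LYP-D3(BJ)/def2-SVP in the gas phase. Free energy then gives a barrier of 37.3 kcal/mol in free energy (harmonic, 1 atm) above the reactant at its lowest located minimum at ωB97M-V/def2-TZVP//B3LYP-D3(BJ)/def2-SVP in the gas phase. The treatment of the low modes yields a barrier of 37.2 kcal/mol in free energy (low modes after Grimme, 1 atm) above the reactant at its lowest located minimum at ωB97M-V/def2-TZVP//B3LYP-D3(BJ)/def2-SVP in the gas phase. The standard state of a free energy for a dissolved species is a fixed reference concentration, unit molarity, where a gas is referred to a fixed pressure. On that footing the harmonic treatment stands at a barrier of 37.3 kcal/mol in free energy (harmonic, 1 M) above the reactant at its lowest located minimum at ωB97M-V/def2-TZVP//B3LYP-D3(BJ)/def2-SVP in the gas phase. The low-mode treatment stands at a barrier of 37.2 kcal/mol in free energy (low modes after Grimme, 1 M) above the reactant at its lowest located minimum at ωB97M-V/def2-TZVP//B3LYP-D3(BJ)/def2-SVP in the gas phase.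

Now the level of theory. Keeping the structures of the saddle point and of the minima on both sides as B3LYP-D3(BJ)/def2-SVP gave them, the barrier in electronic energy above the reactant at its lowest located minimum in the gas phase is 32.6 kcal/mol at B3LYP-D3(BJ)/def2-SVP, 31.7 kcal/mol at B3LYP-D3(BJ)/6-31G(d), 40.1 kcal/mol at M06-2X/6-311+G(d,p), 40.7 kcal/mol at M06-2X/def2-TZVP and 40.0 kcal/mol at ωB97M-V/def2-TZVP. Taking the levels one at a time, set against B3LYP-D3(BJ)/def2-SVP, B3LYP-D3(BJ)/6-31G(d)//B3LYP-D3(BJ)/def2-SVP moves the barrier, counted from the reactant at its lowest located minimum, by 0.9 kcal/mol: the two values count as about the same; both barriers are in electronic energy in the gas phase. Next, set against B3LYP-D3(BJ)/def2-SVP, M06-2X/6-311+G(d,p)//B3LYP-D3(BJ)/def2-SVP raises the barrier, counted from the reactant at its lowest located minimum, by 7.5 kcal/mol; both barriers are in electronic energy in the gas phase. Finally, set against B3LYP-D3(BJ)/def2-SVP, M06-2X/def2-TZVP//B3LYP-D3(BJ)/def2-SVP raises the barrier, counted from the reactant at its lowest located minimum, by 8.1 kcal/mol; both barriers are in electronic energy in the gas phase.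

The path closes with a reaction energy that comes to -5.0 kcal/mol in electronic energy between the minima at the two ends of the path at ωB97M-V/def2-TZVP//B3LYP-D3(BJ)/def2-SVP in the gas phase. The geometry's own level has a reaction energy that comes to -8.0 kcal/mol in electronic energy between the minima at the two ends of the path at B3LYP-D3(BJ)/def2-SVP in the gas phase. The two free products show a reaction energy that comes to -1.2 kcal/mol in electronic energy between the separate, relaxed molecules of the two sides at ωB97M-V/def2-TZVP//B3LYP-D3(BJ)/def2-SVP in the gas phase. The blind forecast of -12.0 kcal/mol for the reaction energy in electronic energy between the separate, relaxed molecules of the two sides at ωB97M-V/def2-TZVP//B3LYP-D3(BJ)/def2-SVP in the gas phase proved 10.8 kcal/mol too low.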